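What is the barrier of this step, and which of its numbers should I quote?

Look first at the drawing: `CCC(=O)[C:7](=[O:5])[CH:2]=[C:6]=[O:9].[CH2:3]=[O:10]>>CCC(=O)[C:7]1=[CH:2][C:6](=[O:9])[O:10][CH2:3][O:5]1`. C7 carries the propanoyl group and the carbonyl oxygen O5. C2 is the carbon with one hydrogen next to it, and C6 is the ketene carbon with O9 on it. The partner is formaldehyde, with C3 double-bonded to O10.

As drawn, from left to right, this step is a [4+2] cycloaddition of an alpha-oxoketene with a carbonyl compound to a 1,3-dioxin-4-one.

Two bonds form, O5-C3 and C6-O10. C7-C2 rises to a double bond, O5-C7 drops to a single bond, C2-C6 drops to a single bond and C3-O10 drops to a single bond. The product `CCC(=O)C1=CC(=O)OCO1` holds a six-membered ring.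

The forecaster reasoned that C6 was strongly electrophilic. It thought that O10 was a reasonable nucleophile toward C6. The forecaster judged formaldehyde to be the smallest and most reactive carbonyl partner. The forecaster assumed that reaching the saddle point would bring no substantial geometric cost. The forecaster inferred its barrier estimate from these points. For the reaction energy, the forecaster reasoned that two pi bonds were traded for two sigma bonds. It thought that a high-energy cumulene would become a conjugated ring. That exchange should run strongly downhill in electronic energy.

Now to your question. One saddle point can carry several numbers, each correct in its own kind of energy. Start with the convention: what follows is electronic energy at ωB97M-V/def2-TZVP on geometries from B3LYP-D3(BJ)/def2-SVP in the gas phase wherever nothing else is named, with each barrier counted from the separated molecules. For the bare electronic energy, the calculation finds a 5.4 kcal/mol barrier in electronic energy above the separated molecules at ωB97M-V/def2-TZVP//B3LYP-D3(BJ)/def2-SVP in the gas phase. For that climb, the blind forecast of 12.0 kcal/mol for the barrier in electronic energy above the separated molecules at ωB97M-V/def2-TZVP//B3LYP-D3(BJ)/def2-SVP in the gas phase lies 6.6 kcal/mol over the calculated value.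

Next in line stands a 7.8 kcal/mol barrier in electronic energy with zero-point energy above the separated molecules at ωB97M-V/def2-TZVP//B3LYP-D3(BJ)/def2-SVP in the gas phase. The enthalpy of activation is the heat content of the saddle point minus that of the separated molecules, with thermal energy and the pressure-volume term included. Enthalpy comes next, with a 6.8 kcal/mol barrier in enthalpy above the separated molecules at ωB97M-V/def2-TZVP//B3LYP-D3(BJ)/def2-SVP in the gas phase. With free energy, the climb comes out as an 18.8 kcal/mol barrier in free energy (harmonic, 1 atm) above the separated molecules at ωB97M-V/def2-TZVP//B3LYP-D3(BJ)/def2-SVP in the gas phase. Treating the low modes after Grimme brings a 19.2 kcal/mol barrier in free energy (low modes after Grimme, 1 atm) above the separated molecules at ωB97M-V/def2-TZVP//B3LYP-D3(BJ)/def2-SVP in the gas phase. A different standard state brings a 16.9 kcal/mol barrier in free energy (harmonic, 1 M) above the separated molecules at ωB97M-V/def2-TZVP//B3LYP-D3(BJ)/def2-SVP in the gas phase. That same standard state with Grimme's low modes brings a 17.3 kcal/mol barrier in free energy (low modes after Grimme, 1 M) above the separated molecules at ωB97M-V/def2-TZVP//B3LYP-D3(BJ)/def2-SVP in the gas phase.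

Now see where the step leads. The path ends with a -27.6 kcal/mol reaction energy in electronic energy between the minima at the two ends of the path at B3LYP-D3(BJ)/def2-SVP in the gas phase. The calculation also has a -28.5 kcal/mol reaction energy in electronic energy between the minima at the two ends of the path at ωB97M-V/def2-TZVP//B3LYP-D3(BJ)/def2-SVP in the gas phase. The separated partners show a -30.7 kcal/mol reaction energy in electronic energy between the separate, relaxed molecules of the two sides at ωB97M-V/def2-TZVP//B3LYP-D3(BJ)/def2-SVP in the gas phase. The blind forecast of -33.0 kcal/mol for the reaction energy in electronic energy between the separate, relaxed molecules of the two sides at ωB97M-V/def2-TZVP//B3LYP-D3(BJ)/def2-SVP in the gas phase lies 2.3 kcal/mol under the calculated value.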